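On the left of `CS(=O)(=O)[N:4]=[N+:6]=[N-:2].COC[CH:8]=[C:3](C)C>>COC[C@@H:8]1[N:4](S(C)(=O)=O)[N:6]=[N:2][C:3]1(C)C`, N4 carries a methanesulfonyl group, while N6 and N2 carry no further substituent; in the alkene, C8 bears one hydrogen and a methoxymethyl group, and C3 bears two methyl groups. As drawn, from left to right, this step is a 1,3-dipolar cycloaddition of an azide to an alkene.

Two bonds form, N4-C8 and N2-C3. N4 and C8 hold the methanesulfonyl and methoxymethyl groups, so these two substituted atoms meet in one new bond, N4-C8. The other new bond, N2-C3, joins the end nitrogen atom to the carbon with the two methyl groups. C8-C3 drops to a single bond, and so does N4-N6. The product holds a five-membered ring of three nitrogen atoms and two carbon atoms. At the saddle point, the reacting atoms form a ring of five atoms.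

The saddle point and the minima on both sides were optimised at B3LYP-D3(BJ)/def2-SVP in the gas phase; every other level discussed here is a single point on those geometries. How high is the barrier, and what does the reaction energy come to? By how much does the barrier differ from level to level, and in which direction?

Energies are given in electronic energy at B3LYP-D3(BJ)/def2-SVP in the gas phase, unless something else is named, and a barrier is counted from the separated molecules. The calculation gives a barrier in electronic energy above the separated molecules at B3LYP-D3(BJ)/def2-SVP in the gas phase that comes to 8.0 kcal/mol, alongside a reaction energy in electronic energy between the separate, relaxed molecules of the two sides at B3LYP-D3(BJ)/def2-SVP in the gas phase that comes to -33.4 kcal/mol.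

The first relative of that level keeps its basis set. There the step has a barrier in electronic energy above the separated molecules at B3LYP/def2-SVP//B3LYP-D3(BJ)/def2-SVP in the gas phase that comes to 18.5 kcal/mol, alongside a reaction energy in electronic energy between the separate, relaxed molecules of the two sides at B3LYP/def2-SVP//B3LYP-D3(BJ)/def2-SVP in the gas phase that comes to -22.7 kcal/mol. In electronic energy in the gas phase, the change from B3LYP-D3(BJ)/def2-SVP to B3LYP/def2-SVP//B3LYP-D3(BJ)/def2-SVP raises the barrier, counted from the separated molecules, by 10.5 kcal/mol.

Next comes a change of basis set alone. For this step the calculation arrives at a barrier in electronic energy above the separated molecules at B3LYP-D3(BJ)/def2-TZVP//B3LYP-D3(BJ)/def2-SVP in the gas phase that comes to 15.1 kcal/mol, alongside a reaction energy in electronic energy between the separate, relaxed molecules of the two sides at B3LYP-D3(BJ)/def2-TZVP//B3LYP-D3(BJ)/def2-SVP in the gas phase that comes to -23.9 kcal/mol. In electronic energy in the gas phase, the change from B3LYP-D3(BJ)/def2-SVP to B3LYP-D3(BJ)/def2-TZVP//B3LYP-D3(BJ)/def2-SVP raises the barrier, counted from the separated molecules, by 7.2 kcal/mol.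

Back on the basis set of the optimisation, a different functional enters. The step now shows a barrier in electronic energy above the separated molecules at PBE0-D3(BJ)/def2-SVP//B3LYP-D3(BJ)/def2-SVP in the gas phase that comes to 8.8 kcal/mol, alongside a reaction energy in electronic energy between the separate, relaxed molecules of the two sides at PBE0-D3(BJ)/def2-SVP//B3LYP-D3(BJ)/def2-SVP in the gas phase that comes to -40.4 kcal/mol. In electronic energy in the gas phase, the change from B3LYP-D3(BJ)/def2-SVP to PBE0-D3(BJ)/def2-SVP//B3LYP-D3(BJ)/def2-SVP moves the barrier, counted from the separated molecules, by 0.9 kcal/mol, which counts as about the same.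

Another functional comes next on that same basis set. Here the calculation yields a barrier in electronic energy above the separated molecules at ωB97X-D/def2-SVP//B3LYP-D3(BJ)/def2-SVP in the gas phase that comes to 13.4 kcal/mol, alongside a reaction energy in electronic energy between the separate, relaxed molecules of the two sides at ωB97X-D/def2-SVP//B3LYP-D3(BJ)/def2-SVP in the gas phase that comes to -40.1 kcal/mol. In electronic energy in the gas phase, the change from B3LYP-D3(BJ)/def2-SVP to ωB97X-D/def2-SVP//B3LYP-D3(BJ)/def2-SVP raises the barrier, counted from the separated molecules, by 5.4 kcal/mol.

Last comes yet another functional, paired with the basis set met in the second relative. Computed there, the step has a barrier in electronic energy above the separated molecules at M06-2X/def2-TZVP//B3LYP-D3(BJ)/def2-SVP in the gas phase that comes to 20.1 kcal/mol, alongside a reaction energy in electronic energy between the separate, relaxed molecules of the two sides at M06-2X/def2-TZVP//B3LYP-D3(BJ)/def2-SVP in the gas phase that comes to -31.0 kcal/mol. In electronic energy in the gas phase, the change from B3LYP-D3(BJ)/def2-SVP to M06-2X/def2-TZVP//B3LYP-D3(BJ)/def2-SVP raises the barrier, counted from the separated molecules, by 12.1 kcal/mol.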